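Start with the two molecules as drawn. The azomethine imine `COC(=O)[N-:8][N+:6](C)=[CH2:5]` has a reacting chain of three atoms: the methylene end C5, which bears only hydrogens; the central N6, with a formal positive charge and a methyl group; and N8, with a formal negative charge and the ester group. Its partner `Brc1ccc([C:1]#[CH:3])cc1` is a terminal alkyne, in which C1 bears the bromophenyl group and C3 bears a single hydrogen. The two ends of the chain differ and the two ends of the triple bond differ, so two pairings are open.

In one pairing, C5 meets the aryl-bearing C1 and N8 meets C3: `COC(=O)[N-:8][N+:6](C)=[CH2:5].Brc1ccc([C:1]#[CH:3])cc1>>COC(=O)[N:8]1[N:6](C)[CH2:5][C:1](c2ccc(Br)cc2)=[CH:3]1`. This is the substituted carbon at carbon path, and its name says that the aryl-bearing carbon is bonded to the carbon end of the chain. In the other pairing, C5 meets C3 and N8 meets C1: `COC(=O)[N-:8][N+:6](C)=[CH2:5].Brc1ccc([C:1]#[CH:3])cc1>>COC(=O)[N:8]1[N:6](C)[CH2:5][CH:3]=[C:1]1c1ccc(Br)cc1`. This is the substituted carbon at nitrogen path, with the aryl-bearing carbon bonded to N8. Two bonds form in either path, and C5-N6 drops to a single bond in both. Each product as drawn is a five-membered ring holding both nitrogens and one carbon-carbon double bond. The products differ in the place of the aryl group: on the ring carbon bonded to C5 in the one, on the ring carbon bonded to N8 in the other.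

From these structures one would expect the anionic nitrogen to push density along the chain. The forecaster reasoned that the highest occupied orbital of the dipole would dominate the interaction, and mistakenly took its largest lobe to lie on C5, though in an azomethine imine that lobe lies on the end nitrogen, N8. The forecaster thought that the bromophenyl group would lower the empty orbital of the triple bond and would leave its larger lobe on C3. From these premises, the forecaster judged that the best orbital match would pair C5 with C3 and N8 with C1. The forecaster expected that the substituted carbon at nitrogen path would have the lower barrier.

Energies are given in electronic energy at ωB97M-V/def2-TZVP//B3LYP-D3(BJ)/def2-SVP in the gas phase and a barrier is counted from the separated molecules, unless something else is named. On the two barriers, the blind forecast that the substituted carbon at nitrogen path would have the lower barrier does not hold: the barrier in electronic energy above the separated molecules at ωB97M-V/def2-TZVP//B3LYP-D3(BJ)/def2-SVP in the gas phase on the substituted carbon at nitrogen path, 6.0 kcal/mol, and that on the substituted carbon at carbon path, 6.8 kcal/mol, are about the same.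

For what comes next, the bond orders are of Wiberg's kind, in the IAO basis, at B3LYP-D3(BJ)/def2-SVP. How far has each new bond come at its saddle point? Take the pairing of C5 with C1 and N8 with C3: C5-C1 stands at 24% of its change in bond order at the transition state of the substituted carbon at carbon path, and N8-C3 stands at 28% of its change in bond order. N8-C3 and C5-C1 are about equally far along at the transition state of the substituted carbon at carbon path. Now the pairing of C5 with C3 and N8 with C1: C5-C3 stands at 34% of its change in bond order at the transition state of the substituted carbon at nitrogen path, and N8-C1 stands at 15% of its change in bond order. At the transition state of the substituted carbon at nitrogen path, C5-C3 is further along than N8-C1. As for the place of these saddle points on their paths, the transition state is early in both paths.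

With both barriers named, the gap between them can be stated: the barrier in electronic energy above the separated molecules at ωB97M-V/def2-TZVP//B3LYP-D3(BJ)/def2-SVP in the gas phase of the substituted carbon at carbon path and that of the substituted carbon at nitrogen path lie 0.8 kcal/mol apart, which counts as about the same. The substituted carbon at nitrogen path and the substituted carbon at carbon path lie too close to name a winner.

What differs between the two transition states? Start with the overall progress of the new bonds: the mean share of their change in bond order that the two forming bonds have made at the transition state of the substituted carbon at nitrogen path, 25%, and that at the transition state of the substituted carbon at carbon path, 26%, are about the same. The balance between the new bonds is the other question: the synchronicity at the transition state of the substituted carbon at carbon path, 0.91, is larger than that at the transition state of the substituted carbon at nitrogen path, 0.61.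

The step ends at the products, and for these the reaction energy in electronic energy between the separate, relaxed molecules of the two sides at ωB97M-V/def2-TZVP//B3LYP-D3(BJ)/def2-SVP in the gas phase on the substituted carbon at nitrogen path, -65.6 kcal/mol, is higher than that on the substituted carbon at carbon path, -67.6 kcal/mol. A second pair of barriers stands beside the first: the barrier in electronic energy above the separated molecules at B3LYP-D3(BJ)/def2-SVP in the gas phase on the substituted carbon at carbon path, 1.7 kcal/mol, is higher than that on the substituted carbon at nitrogen path, -0.8 kcal/mol.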